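How does a hydrogen get from boron to carbon in this step, and how high is its barrier?

Let us begin with the drawing itself: `C[C@H](c1cccc(C(F)(F)F)c1)[CH:7]=[O+:4][BH3-:2]>>C[C@H](c1cccc(C(F)(F)F)c1)[CH2:7][O:4][BH2:2]`. On the left, C7 carries one hydrogen and is double-bonded to O4, and O4 is bonded in turn to B2. O4 bears a formal plus charge and B2 a formal minus charge. B2 holds three hydrogens, and H2 is one of them. Next to C7 stands a stereocentre that carries a hydrogen, a methyl group and a benzene ring, and that ring has a trifluoromethyl group in the meta position.

Now follow the atoms across the arrow. On the right, the former H2 stands on C7, which now holds two hydrogens. B2 has two hydrogens left. O4 lies between C7 and B2 with a single bond drawn to each, and both formal charges are gone. Count the neighbours and you see the same change from the other side: C7 goes from three neighbours to four, B2 goes from four neighbours to three, and O4 has two on both sides.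

So this is one hydrogen passing from boron to carbon. B2 and C7 have no bond to each other in either structure. O4 is the atom that links them, so H2 goes from one end of a three-atom chain to the other. The stereocentre keeps its four neighbours and its drawn configuration, and the methyl group and the ring take no part in the bond changes. That leaves your second question, the height of the barrier for this transfer.

No structure was relaxed in a solvent: each number there rests on single points at the gas-phase geometries and is set against the gas phase; energies are electronic, at B3LYP-D3(BJ)/def2-SVP, the barrier counted from the minimum at the reactant end of the path; 0.5 kcal/mol or less counts as about the same. The transfer of H2 from B2 to C7 has a barrier of 15.1 kcal/mol in the gas phase in the calculation. Acetonitrile raises the barrier by 3.4 kcal/mol in the conductor-like model and raises it by 3.9 kcal/mol in SMD. Toluene raises the barrier by 1.9 kcal/mol in the conductor-like model and raises it by 1.7 kcal/mol in SMD. Acetonitrile leaves the barrier 1.5 kcal/mol above where toluene leaves it, both in the conductor-like model. The charges are IAO charges. As drawn, the named atoms are the carbon C7, the oxygen O4, the boron B2 and the hydrogen H2: H2-C7 forms, B2-H2 breaks and C7-O4 drops to a single bond, while B2-O4 is drawn single on both sides. Signs aside, the named atoms bear 0.15 e more charge at the transition state than at the reactant end of the path. Of every 100 steps computed alike whose named atoms bear over 0.10 e more charge, signs aside, at the transition state, acetonitrile in the conductor-like model lowers the barrier in 62, leaves it about the same in 21 and raises it in 17: this step is one of the 17 with the higher barrier; in SMD acetonitrile raises this step's barrier.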